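`C/[C:6](=[CH:9]/N)[C@H:3](C)[CH:8]=O`

Four atoms make up the ring in which the bonds change at the saddle point: C3, C6, C9 and C8. The step is `C/[C:6](=[CH:9]/N)[C@H:3](C)[CH:8]=O>>C/[C:6]([C@@H:9](N)[CH:8]=O)=[CH:3]/C`. Read the reactant `C/[C:6](=[CH:9]/N)[C@H:3](C)[CH:8]=O` as drawn. C8 is the carbon of the formyl group, and it hangs on C3, which also carries a methyl group. C3 is joined to C6, and C6 is double-bonded to C9, the carbon that bears the amino group. In the product `C/[CH:3]=[C:6](/C)[C@@H:9](N)[CH:8]=O` the formyl group sits on C9.

So the bookkeeping goes like this. C3-C8 breaks. C8-C9 forms. C3-C6 rises to a double bond. C6-C9 drops to a single bond. In words: the formyl carbon walks from one end of a three-carbon unit to the other end, and the double bond moves the opposite way. C8 stays in contact with both ends while it moves, which closes the ring named above.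

Note to self on how the geometries were obtained: the saddle point and the minima on both sides of it were optimised at B3LYP-D3(BJ)/def2-SVP in the gas phase, and each of the other levels is a single point on those structures.

Questions to keep open while reading on. How high is the barrier for this formyl shift? What does going from the geometry's own level to each of the other two levels do to that number? Where does the product end lie relative to the reactant end?

Convention before any energy: barriers are counted from the minimum at the reactant end of the path; unless something else is named they are given in electronic energy, in the gas phase, at B3LYP-D3(BJ)/def2-SVP.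

Shifts come before absolute values. For the first of the other levels, in electronic energy in the gas phase, the change from B3LYP-D3(BJ)/def2-SVP to M06-2X/def2-TZVP//B3LYP-D3(BJ)/def2-SVP raises the barrier, counted from the minimum at the reactant end of the path, by 1.3 kcal/mol. For the second, in electronic energy in the gas phase, the change from B3LYP-D3(BJ)/def2-SVP to ωB97M-V/def2-TZVP//B3LYP-D3(BJ)/def2-SVP raises the barrier, counted from the minimum at the reactant end of the path, by 3.4 kcal/mol.

Now the barriers themselves, in the same order of levels: with the saddle point and the minima on both sides kept as optimised at B3LYP-D3(BJ)/def2-SVP, the barrier in electronic energy above the minimum at the reactant end of the path in the gas phase comes to 51.9 kcal/mol at B3LYP-D3(BJ)/def2-SVP, 53.1 kcal/mol at M06-2X/def2-TZVP and 55.2 kcal/mol at ωB97M-V/def2-TZVP.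

The product end gets its own paragraph. At the geometry's own level the calculation finds a reaction energy in electronic energy between the minima at the two ends of the path at B3LYP-D3(BJ)/def2-SVP in the gas phase that comes to 3.6 kcal/mol. The single points on the same minima yield a reaction energy in electronic energy between the minima at the two ends of the path at M06-2X/def2-TZVP//B3LYP-D3(BJ)/def2-SVP in the gas phase that comes to 2.9 kcal/mol. The remaining entry for my notes is a reaction energy in electronic energy between the minima at the two ends of the path at ωB97M-V/def2-TZVP//B3LYP-D3(BJ)/def2-SVP in the gas phase that comes to 2.6 kcal/mol.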